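The acetoxy member: `N#C[C:3]#[N+:6][O-:4].CC(=O)O[CH:5]=[C:8](C)C>>CC(=O)O[C@H:5]1[O:4][N:6]=[C:3](C#N)[C:8]1(C)C`. The methoxycarbonyl member: `N#C[C:3]#[N+:6][O-:4].COC(=O)[CH:5]=[C:8](C)C>>COC(=O)[C@@H:5]1[O:4][N:6]=[C:3](C#N)[C:8]1(C)C`. One class holds both reactions shown: taken from left to right as drawn, either one is a 1,3-dipolar cycloaddition of a nitrile oxide to an alkene.

Same in both: the left-hand side holds one nitrile oxide, a chain of C3, N6 and O4 with a cyano group on C3, the formal plus charge on N6 and the formal minus charge on O4. Its partner each time is an alkene with the double bond C8-C5, two methyl groups on C8 and one hydrogen on C5. The right-hand side is a single molecule each time, a five-membered ring running C3, C8, C5, O4, N6, and it carries no formal charges. Two bonds form: C3-C8 and O4-C5. C3-N6 drops from a triple to a double bond, and C8-C5 drops to a single bond. The one changed group sits on C5. In the acetoxy member it is an acetoxy group, tied to C5 through its single-bonded oxygen; in the methoxycarbonyl member it is a methoxycarbonyl group, tied to C5 through its carbonyl carbon. On the left-hand side C5 is an atom of the double bond; on the right-hand side it is the ring carbon bonded to O4 and C8.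

The four reaction energies are electronic energies, computed at B3LYP-D3(BJ)/def2-SVP; a reaction energy is, for both members, the difference between the separate, relaxed molecules of the two sides, left-hand side subtracted from right-hand side; the four numbers rest on the structures optimised in the gas phase; a difference of 1.0 kcal/mol or less is too close to call; above that, the lower reaction energy is the more negative or less positive one. In the gas phase the reaction energy of the acetoxy member is -44.2 kcal/mol and that of the methoxycarbonyl member -35.7 kcal/mol; the difference comes to 8.5 kcal/mol, and the lower value belongs to the acetoxy member. In a conductor-like polarizable continuum model of toluene, -45.1 kcal/mol is computed as the reaction energy of the acetoxy member, -36.7 kcal/mol as that of the methoxycarbonyl member, so that the acetoxy member lies 8.4 kcal/mol lower. The difference, the methoxycarbonyl member's reaction energy less the acetoxy member's, is what a formal exchange would cost or give: the methoxycarbonyl member's reaction forwards together with the acetoxy member's backwards. The shifts from the gas phase to the conductor-like model of toluene are -0.9 kcal/mol (the acetoxy member) and -1.0 kcal/mol (the methoxycarbonyl member); with its sign, the difference is +8.5 kcal/mol before and +8.4 kcal/mol after the change, 0.1 kcal/mol apart. The count for this class covers 865 pairs built from 961 reactions: the median shift of a reaction energy is 0.4 kcal/mol in size, the median change of a difference 0.3 kcal/mol; eight in ten differences change by 0.7 kcal/mol or less; of 624 pairs with a lower member in the gas phase, that member is still the lower in the conductor-like model of toluene in 589, the other one in none, and the call is too close in 35; that count includes this pair. If a further pair from the class is to be judged, the difference in the gas phase is kept as the estimate in the conductor-like model of toluene, with 0.7 kcal/mol either way covering eight cases out of ten; the ranking is kept in 589 of 624 ranked pairs; for a single reaction energy the median shift is 0.4 kcal/mol, above the difference's 0.3 kcal/mol yet under two times that; what is measured is the change of medium, not the error of the continuum model. For this pair the rule is off by 0.1 kcal/mol, a miss within the 0.7 kcal/mol that covers eight pairs in ten; in the gas phase as in the conductor-like model of toluene, the lower reaction energy belongs to the acetoxy member.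

How often such an estimate holds was counted on some computed cases of the class; for further cases it may hold less often.

On the same geometries the more reliable ωB97M-V/def2-TZVP gives gas-phase reaction energies of -56.1 kcal/mol for the acetoxy member and -47.6 kcal/mol for the methoxycarbonyl member.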